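The forecaster thought first of the ring. In `[NH2:7]/[C:4](=[CH:5]/[OH:1])[CH2:8]O` the enol hydroxyl group at O1 carries H1, and the hydroxymethyl carbon C8 is attached to C4, the carbon that also bears the amino nitrogen N7. The step, `O[CH2:8]/[C:4](=[CH:5]\[OH:1])[NH2:7]>>[O:1]=[CH:5][C-:4]=[NH2+:7].O[CH3:8]`, moves H1 onto C8 while the link between C8 and C4 is given up; as drawn, C4-C5 drops to a single bond, C5-O1 and C4-N7 become double bonds, and the fragments are `[CH3:8]O` and `[NH2+:7]=[C-:4][CH:5]=[O:1]`. The reacting atoms O1, H1, C8, C4 and C5 make up a ring of five atoms at the transition state. The forecaster reasoned that such a ring would compress the angle at the migrating hydrogen and that this should push the barrier up.

The forecaster argued next from the bookkeeping of bonds. It reasoned that the organic fragment would be a carbene supported by its amino group. To the forecaster, the gain in bonding would be too small to pay for the lost carbon-carbon bond, since the bond from C8 to H1 would be the only new one. It thought that the carbonyl group growing at C5 and O1 would offset the cost only in part. A barrier typical of carbene-generating fragmentations through a compressed ring was therefore expected.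

The forecaster judged the product side to be costly in energy, and it inferred that the transition state should look like the products. The hydrogen was expected to sit mostly on carbon already, so that its distance to C8 would be fairly short and its distance to O1 would be stretched beyond that of a normal hydroxyl group.

The computed geometry comes before any energy. The hydroxyl bond of the starting enol has an O1-H1 distance of 0.97 Å at the reactant end of the path, and in the optimised saddle point the same pair of atoms shows an O1-H1 distance of 1.33 Å at the transition state. For this breaking bond, the forecast of 1.30 Å for O1-H1 came out 0.03 Å too short, which counts as a hit. The partner contact of the migrating hydrogen is the one to carbon. It stands at a C8-H1 distance of 1.32 Å, against a C8-H1 distance of 1.11 Å at the product end of the path. The blind forecast of 1.40 Å for C8-H1 at the transition state came out 0.08 Å too long, which counts as a hit. The carbon-carbon bond that is given up goes from a C8-C4 distance of 1.51 Å at the reactant end of the path to a C8-C4 distance of 2.10 Å at the transition state; for this length there was no committed value to judge.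

How far each bond has come is a matter of bond orders, and a convention is needed: charges are IAO charges and bond orders are Wiberg bond orders in the IAO basis, at B3LYP-D3(BJ)/def2-SVP. In these terms, C8-H1 has made 51% of its change in bond order at the transition state. For the two breaking bonds, C8-C4 has made 63% of its change in bond order, and O1-H1 has made 60% of its change in bond order. As a summary figure, on average the three forming and breaking bonds stand at 58% of their change in bond order. The analysis also yields a synchronicity of 0.94 at the transition state, and the path runs in one stage. As to the place of the saddle point along the path, the blind forecast that the transition state would be late does not hold: the transition state is central.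

The charges on the carbon that receives the hydrogen can be set side by side. The analysis assigns -0.04 e on C8 at the reactant end of the path and -0.22 e on C8 at the transition state. The hydrogen itself carries 0.34 e on H1 at the reactant end of the path and 0.25 e on H1 at the transition state.

The energies remain, and their convention is stated once: the level is ωB97M-V/def2-TZVP//B3LYP-D3(BJ)/def2-SVP in the gas phase and the energies are given in electronic energy, unless something else is named; a barrier is counted from the minimum at the reactant end of the path. The two ends of the path are separated by a 33.6 kcal/mol reaction energy in electronic energy between the minima at the two ends of the path at ωB97M-V/def2-TZVP//B3LYP-D3(BJ)/def2-SVP in the gas phase. For the climb to the saddle point the calculation gives a barrier in electronic energy above the minimum at the reactant end of the path at ωB97M-V/def2-TZVP//B3LYP-D3(BJ)/def2-SVP in the gas phase that comes to 75.6 kcal/mol. Regarding that height, the blind forecast of 58.0 kcal/mol for the barrier in electronic energy above the minimum at the reactant end of the path at ωB97M-V/def2-TZVP//B3LYP-D3(BJ)/def2-SVP in the gas phase came out 17.6 kcal/mol too low.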